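Look at what sits around the reacting atoms in `N(c1[c:3]c(c(cc1)C)N(C[CH:4]=[CH2:8])C(=O)C=C)c1nc(Nc2ccc(cc2)C(=O)N2CCCCC2)ncn1>>C1[CH:4][CH2:8][c:3]2c(c(ccc2Nc2nc(ncn2)Nc2ccc(cc2)C(N2CCCCC2)=O)C)N1C(C=C)=O`. What is C3? It is the radical centre of the arene, and its ring neighbours are the carbon bearing the amide nitrogen and the carbon bearing the amino link to the triazine. That amide nitrogen carries an acryloyl group and an allyl group. In the allyl group, C4 and C8 are the two alkene carbons, with C8 at the terminus. Which bonds change? One bond forms, C8-C3, and C8-C4 turns into a single bond. In the product the radical centre sits on C4.

The drawing shows a closure of a six-membered ring by an aryl radical onto an allyl group.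

What would you expect from the structures alone? The forecaster reasoned that an aryl radical is very reactive and poorly stabilised, so the transition state should be early. It expected attack at a terminal alkene carbon to cost little in itself. The forecaster argued that the short tether would add to that cost. It expected the forming bond to be long, with some compression from the tether.

Now the geometry. The reactant has C8-C4 measuring 1.32 Å at the path's reactant end. The transition state shows a C8-C3 separation of 2.33 Å in the transition state, alongside a C8-C4 distance of 1.35 Å in the transition state. The guess of 2.25 Å for C8-C3 came out 0.08 Å too short. The product has C8-C3 at 1.51 Å in the path's last minimum, beside C8-C4 at 1.49 Å in the path's last minimum.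

How high does the barrier lie? The zero is the path's first minimum, in gas-phase electronic energy. The origin of the energies and structures is OrbMol v2, which is a neural network potential. For this closure the calculation finds a barrier of 3.7 kcal/mol. The blind guess of 8.0 kcal/mol for the barrier proved 4.3 kcal/mol too high. And the overall energy of the step? Here you have a -40.5 kcal/mol reaction energy, between the path's two minima. A single starting conformer lies behind the barrier. The potential was trained to match ωB97M-V in def2-TZVPD.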